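The one bond to be made in `N#Cc1cccc([C:7]#[N+:1][CH-:6][C:2](C#N)=[CH2:3])c1>>N#Cc1cccc([C:7]2=[N:1][CH:6]=[C:2](C#N)[CH2:3]2)c1` is C7-C3, and no bond has to be broken outright; every other drawn change lies in the multiple bonds between the labelled atoms. As drawn, from left to right, this step is a 1,5-electrocyclisation of a C-vinyl nitrile ylide. The reactant is an open chain, neutral overall, with two formal charges on neighbouring atoms, and its reacting atoms are joined in the sequence C7, N1, C6, C2, C3. C7 bears a benzene ring, which carries a cyano group meta to C7. N1 is triply bonded to C7 and holds the positive formal charge. C6 is singly bonded to N1, carries one hydrogen and holds the negative formal charge. C2 is singly bonded to C6 and carries a cyano group of its own. C3 is the methylene end of the chain, with two hydrogens, doubly bonded to C2. The two ends of the chain are joined as C7-C3 forms. C2-C3 drops to a single bond, and C6-C2 rises to a double bond. C7-N1 is drawn as a triple bond in the reactant and as a double bond in the product. New in the product is a five-membered ring, closed through C7-C3, with no formal charge on any atom; C3 is a ring methylene bonded to both C2 and C7.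

In this class one molecule passes through the saddle point; its barriers here are measured from the reactant at its lowest located minimum, at B3LYP-D3(BJ)/def2-SVP, gas phase, on that level's own geometries and harmonic frequencies. Zero-point energy is what a molecule's vibrations keep at absolute zero; a barrier takes in its change from starting point to saddle point. This step's barrier goes from 12.3 kcal/mol in electronic energy to 12.1 kcal/mol with zero-point energy: by -0.2 kcal/mol. In the 145 steps counted for this class the median correction is -0.4 kcal/mol, four in five from -0.6 kcal/mol to -0.2 kcal/mol; this step's correction lies at the upper end of that range. With 0.4 kcal/mol taken off, the electronic barrier met the barrier with zero-point energy within 0.2 kcal/mol in at least four of five counted steps; the same serves for a further step of the class. For this step the median correction gives 11.9 kcal/mol, the computed barrier 12.1 kcal/mol: a gap of 0.2 kcal/mol, inside the margin.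

How often such an estimate holds was counted on some computed cases of the class; for further cases it may hold less often.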